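The structures as drawn already mark out the reacting atoms. In the ketene `O=[C:3]=[C:6](Cl)Cl`, C3 carries the oxygen atom and is joined by a double bond to C6, and C6 bears two chlorine atoms. In the alkyne `[CH:9]#[C:1][Si](C)(C)C`, C1 bears the trimethylsilyl group, C9 bears a hydrogen atom, and a triple bond joins the two. The reaction as drawn is `O=[C:3]=[C:6](Cl)Cl.C[Si](C)(C)[C:1]#[CH:9]>>C[Si](C)(C)[C:1]1=[CH:9][C:3](=O)[C:6]1(Cl)Cl`. The step drawn here, read from left to right, is a [2+2] cycloaddition of a ketene with an alkyne to a cyclobutenone. Two bonds form, C3-C9 and C6-C1. C6-C3 drops to a single bond, and C9-C1 is drawn double in the product. The drawn product `C[Si](C)(C)C1=CC(=O)C1(Cl)Cl` holds a four-membered ring.

From the structures one would expect C3 to be a potent electrophile, and the alkyne should attack it first. The forecaster reasoned that the two chlorines would make the ketene more electrophilic. It argued that they would also keep C6 from taking part early. The forecaster reasoned that bonding of C3 to C9 would build positive charge on the silicon-bearing carbon C1. It reasoned that silicon should stabilize that charge, so this mode of attack would be favoured, but that argument is probably mistaken, since silicon mainly stabilizes a positive charge β to it, and C1 is α. The forecaster expected C3-C9 to change before C6-C1, and C6-C1 should close only as the ring twists shut. It pictured a path in two stages through one transition state. The forecaster concluded that the transition state would be central, since one bond should be substantially formed and the other barely begun. The forecaster expected a barrier of definite height as well, since an alkyne should be less nucleophilic than a comparable alkene.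

In what follows, energies are given in electronic energy at B3LYP-D3(BJ)/def2-SVP in the gas phase, unless something else is named, and a barrier is counted from the complex of the two partners. Here the bond orders are of Wiberg's kind, in the IAO basis. For C6-C1 and C3-C9, 1% into the stretch of the path in which the bonds change, the electronic energy at B3LYP-D3(BJ)/def2-SVP in the gas phase stands at 9.2 kcal/mol above the complex of the two partners; C6-C1 is 2.95 Å long (bond order 0.01), C3-C9 is 2.38 Å long (0.10).

Where does the transition state lie? The transition state comes at 19% of the stretch of the path in which the bonds change. The blind forecast that the transition state would be central does not hold: the two forming bonds have made 27% of their change in bond order at the transition state, on average: by that measure (under 40% early, over 60% late) it is early; where it lies on the way, in per cent of the stretch, is another measure. At the transition state, C3-C9 is further along than C6-C1.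

For the saddle point the calculation gives a 17.6 kcal/mol barrier in electronic energy above the complex of the two partners at ωB97M-V/def2-TZVP//B3LYP-D3(BJ)/def2-SVP in the gas phase. The path's own profile has a 14.6 kcal/mol barrier in electronic energy above the complex of the two partners at B3LYP-D3(BJ)/def2-SVP in the gas phase. The blind forecast of 22.0 kcal/mol for the barrier in electronic energy above the complex of the two partners at B3LYP-D3(BJ)/def2-SVP in the gas phase lies 7.4 kcal/mol over the calculated value.

Do C3-C9 and C6-C1 change together or one after the other? The blind forecast that C3-C9 would change before C6-C1 along the path holds: along the path C3-C9 changes before C6-C1. Of the two forming bonds, C3-C9 reaches half of its change at 21% of the stretch of the path in which the bonds change, and C6-C1 reaches half of its change at 70% of that stretch. As to the form of the path, the blind forecast that the path would run in two stages holds: the path runs in two stages through a single transition state, with no minimum between them.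

Back at C6-C1 and C3-C9, 75% into the stretch of the path in which the bonds change, the electronic energy at B3LYP-D3(BJ)/def2-SVP in the gas phase stands at 4.6 kcal/mol above the complex of the two partners; C6-C1 is 2.17 Å long (bond order 0.57), C3-C9 is 1.51 Å long (0.92). The point at 75% of that stretch is not the path's end: its energy stands 51.1 kcal/mol above the minimum at the product end of the path. The step as a whole has a reaction energy of -46.5 kcal/mol in electronic energy between the minima at the two ends of the path at B3LYP-D3(BJ)/def2-SVP in the gas phase.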